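How can one saddle point on the way through `CCC[C:4]([C-:3](C#N)[N+:5](C1CC1)=[CH2:1])=[O:8]>>CCC[C:4]1=[C:3](C#N)[N:5](C2CC2)[CH2:1][O:8]1` have several different barriers?

Let us start with the bonds. C1-O8 has to form, and the drawing marks no bond as broken outright. C3-C4 rises to a double bond. N5-C1 drops to a single bond, and C4-O8 drops to a single bond as well. On the left, N5 carries a positive formal charge and C3 a negative one; on the right, both charges are gone. The product holds a five-membered ring. Its nitrogen bears the cyclopropyl group, and the two carbons of its double bond bear the propyl chain and the cyano group.

The step drawn here, read from left to right, is a ring closure of an acyl azomethine ylide to a 4-oxazoline.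

Two questions are now open, and it helps to keep them apart. How high is the saddle point above the reactant? And does that height stay put when the kind of energy changes? One saddle point stands behind every value below; what we change is what we count at it.

Let us fix our footing: unless something else is named, barriers are counted from the reactant at its lowest located minimum and given in electronic energy, in the gas phase, at ωB97M-V/def2-TZVP//B3LYP-D3(BJ)/def2-SVP.

The bare electronic energy is where we begin: for the closure of C1-O8, the calculation finds a barrier that comes to 7.6 kcal/mol above the reactant at its lowest located minimum, in electronic energy at ωB97M-V/def2-TZVP//B3LYP-D3(BJ)/def2-SVP in the gas phase.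

Now take the vibrations in, one kind of energy at a time. With zero-point energy included, the closure has a barrier that comes to 7.4 kcal/mol above the reactant at its lowest located minimum, in electronic energy with zero-point energy at ωB97M-V/def2-TZVP//B3LYP-D3(BJ)/def2-SVP in the gas phase. Going from electronic energy to electronic energy with zero-point energy at B3LYP-D3(BJ)/def2-SVP in the gas phase moves the barrier, counted from the reactant at its lowest located minimum, by 0.2 kcal/mol: the two values count as about the same.

The enthalpy of activation is the heat content of the saddle point minus that of the reactant, with zero-point and thermal energy counted beside the electronic energy. Turning to enthalpy, the step shows a barrier that comes to 7.0 kcal/mol above the reactant at its lowest located minimum, in enthalpy at ωB97M-V/def2-TZVP//B3LYP-D3(BJ)/def2-SVP in the gas phase. Going from electronic energy to enthalpy at B3LYP-D3(BJ)/def2-SVP in the gas phase moves the barrier, counted from the reactant at its lowest located minimum, by 0.6 kcal/mol: the two values count as about the same.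

Free energy comes next, and the harmonic treatment gives a barrier that comes to 7.4 kcal/mol above the reactant at its lowest located minimum, in free energy (harmonic, 1 atm) at ωB97M-V/def2-TZVP//B3LYP-D3(BJ)/def2-SVP in the gas phase. Now change the treatment of the low modes: the saddle point carries a barrier that comes to 7.5 kcal/mol above the reactant at its lowest located minimum, in free energy (low modes after Grimme, 1 atm) at ωB97M-V/def2-TZVP//B3LYP-D3(BJ)/def2-SVP in the gas phase.

The standard state is the remaining choice. With harmonic modes, the closure has a barrier that comes to 7.4 kcal/mol above the reactant at its lowest located minimum, in free energy (harmonic, 1 M) at ωB97M-V/def2-TZVP//B3LYP-D3(BJ)/def2-SVP in the gas phase. With the low modes after Grimme, the closure has a barrier that comes to 7.5 kcal/mol above the reactant at its lowest located minimum, in free energy (low modes after Grimme, 1 M) at ωB97M-V/def2-TZVP//B3LYP-D3(BJ)/def2-SVP in the gas phase.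

Where does the step lead once the ring has closed? The path has a -3.3 kcal/mol reaction energy between the minima at the two ends of the path, in electronic energy at B3LYP-D3(BJ)/def2-SVP in the gas phase. It also has a -9.2 kcal/mol reaction energy between the minima at the two ends of the path, in electronic energy at ωB97M-V/def2-TZVP//B3LYP-D3(BJ)/def2-SVP in the gas phase.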